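The ring in which the bonds change holds five atoms at the saddle point, and the labels in the reaction mark them: `COC(=O)[N-:5]/[N+:3](C)=[N:1]/C.FC(F)[C:9]#[CH:8]>>COC(=O)[N:5]1[N:3](C)[N:1](C)[C:9](C(F)F)=[CH:8]1`. As drawn, from left to right, this step is a 1,3-dipolar cycloaddition of an azimine to an alkyne.

Take the left-hand partner, `C/[N:1]=[N+:3](\C)[N-:5]C(=O)OC`. It is a chain of three nitrogens, N1, N3 and N5, with N3 in the middle. N1 carries a methyl group and is drawn doubly bonded to N3. N3 carries a methyl group of its own and a formal positive charge. N5, at the other end of the chain, carries a formal negative charge and a methoxycarbonyl group, whose carbonyl carbon is bonded straight to N5. The other partner, `[CH:8]#[C:9]C(F)F`, is a terminal alkyne. Its triple bond runs between C9 and C8. C9 carries the difluoromethyl group, a carbon with two fluorines and a hydrogen on it, and C8 carries a single hydrogen.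

Now pair up the ends. The chain ends are N1 and N5, the alkyne ends are C9 and C8, and the product, `COC(=O)[N:5]1[CH:8]=[C:9](C(F)F)[N:1](C)[N:3]1C`, tells which goes with which. N1-C9 is a new bond, and N5-C8 is a new bond. So the nitrogen end with the methyl group meets the carbon with the difluoromethyl group, and the nitrogen end with the methoxycarbonyl group meets the carbon with the hydrogen. Two bonds form in the same step, and nothing is drawn as breaking. N1-N3 drops to a single bond. C9-C8 drops to a double bond. The two formal charges are gone from the drawing of the product, which is neutral at every atom.

The finished molecule, as drawn, has a ring of five atoms: three nitrogens in a row, closed by two carbons. Each of the three nitrogens keeps its substituent, a methyl group on N1, a methyl group on N3 and the methoxycarbonyl group on N5. Each ring carbon keeps what it brought, the difluoromethyl group on C9 and the hydrogen on C8. At the new N1-C9 bond, then, a methyl group stands on the nitrogen and the difluoromethyl group on the carbon. At the new N5-C8 bond, the methoxycarbonyl group stands on the nitrogen and a hydrogen on the carbon.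

Counted from the complex of the two partners, the energies are electronic, at B3LYP-D3(BJ)/def2-SVP in the gas phase; how far a bond has come is measured by the share made of its change in Wiberg bond order from end to end of the path. The barrier comes to 12.7 kcal/mol, the reaction energy to -50.4 kcal/mol. The saddle point in numbers: N1-C9 2.21 Å (bond order 0.31) and N5-C8 2.10 Å (bond order 0.34). On the mean the two forming bonds have come 30% of their way at the saddle point; the 158 steps of its class computed alike show a median of 30%, eight of ten between 28% and 32%: this step lies inside that span. Halved at the median of their reaction energies, -51.5 kcal/mol, these steps show a median of 29% at the saddle points of the more downhill half and of 30% in the other half: within a point of each other: in this class the two halves do not part; this step is of the less downhill half. Beside two other classes computed alike, from the most downhill on, each with its median reaction energy and the median of how far the bonds have come at its saddle points: this step's own class, 158 steps: -51.5 kcal/mol, 30%; 43 steps of the kind a 4 pi electrocyclic ring closure of a pentadienyl cation: -19.5 kcal/mol, 29%; 509 steps of the kind a Cope rearrangement: -2.0 kcal/mol, 49%. Eight of ten or more of the steps of this step's class keep within 2 points of its median; allow for as much on a next step of the class.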